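`C=C[C:8](C(=O)OC)=[N+:4]=[N-:7].C[C:9]#[C:1]Br>>C=C[C@@:8]1(C(=O)OC)[N:4]=[N:7][C:1](Br)=[C:9]1C`

`CC[C:8](C(=O)OC)=[N+:4]=[N-:7].C[C:9]#[C:1]Br>>CC[C@:8]1(C(=O)OC)[N:4]=[N:7][C:1](Br)=[C:9]1C`

Read from left to right, both reactions drawn here are of one class: each is a 1,3-dipolar cycloaddition of a diazo compound to an alkyne.

Common to the vinyl member and the ethyl member are the alkyne and the set of reacting atoms. The alkyne carries a methyl group on C9 and a bromine atom on C1. Each diazo compound has its diazo carbon C8 bonded to N4, and N4 bonded in turn to the terminal nitrogen N7; C8 also bears a methyl ester group. Two bonds form in each reaction: C8-C9 and N7-C1. The drawing shows no bond breaking outright. C8-N4, a double bond in the diazo compound, drops to a single bond, and C9-C1, a triple bond in the alkyne, is drawn as a double bond in the product. The one group that is changed stands on C8: a vinyl group in the vinyl member, an ethyl group in the ethyl member. It is therefore attached directly to an atom that gains a bond. Each product is a five-membered ring of C8, N4, N7, C1 and C9, with N4 and N7 joined by a double bond. In that ring C8 is a saturated carbon bearing the ester group and the changed group, while the bromine atom remains on C1 and the methyl group on C9.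

Either member's barrier starts from the separated molecules; the numbers compared are electronic energies in the gas phase; no structure is optimised anew for either level: the geometries are those of B3LYP-D3(BJ)/def2-SVP; at 1.0 kcal/mol or less a gap counts as too close to call.

The vinyl member comes to a barrier of 16.1 kcal/mol at B3LYP-D3(BJ)/def2-SVP, the ethyl member to one of 14.4 kcal/mol, a gap of 1.7 kcal/mol with the ethyl member as the lower.

At B3LYP-D3(BJ)/def2-TZVP the barrier is 19.0 kcal/mol for the vinyl member and 17.2 kcal/mol for the ethyl member: the two lie 1.8 kcal/mol apart, and the ethyl member has the lower barrier.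

Going from B3LYP-D3(BJ)/def2-SVP to B3LYP-D3(BJ)/def2-TZVP, the barrier of the vinyl member moves by +2.9 kcal/mol, that of the ethyl member by +2.8 kcal/mol; the gap, the ethyl member's barrier less the vinyl member's, goes from -1.7 kcal/mol to -1.8 kcal/mol: a move of 0.1 kcal/mol.

Among 327 counted pairs that 313 reactions of the class form, barriers move by 2.4 kcal/mol in the median, gaps by 0.4 kcal/mol, each taken without its sign; in eight of ten pairs the gap moves by 1.0 kcal/mol at most; counted over the 226 pairs whose gap is called at B3LYP-D3(BJ)/def2-SVP: the same order at B3LYP-D3(BJ)/def2-TZVP in 201, the other order in 1, too close to call in 24; the count holds this pair too.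

If a further pair of this class is in question, take the gap at B3LYP-D3(BJ)/def2-SVP as the estimate of the gap at B3LYP-D3(BJ)/def2-TZVP, usually to within 1.0 kcal/mol; a single barrier is another matter: its median move, 2.4 kcal/mol, is at least twice the gap's, 0.4 kcal/mol; how true either level is lies outside these numbers.

Here the gap moves by 0.1 kcal/mol and so lies within the 1.0 kcal/mol that eight of ten keep; the order of the two holds, with the ethyl member the lower at B3LYP-D3(BJ)/def2-SVP as at B3LYP-D3(BJ)/def2-TZVP.

How often such an estimate holds was counted on some computed cases of the class; for further cases it may hold less often.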